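`COC(=O)c1ccc([CH:8]2[CH:11]=[CH:10][CH2:7][CH:4]=[CH:6]2)cc1>>COC(=O)c1ccc(-[c:8]2[cH:11][cH:10][cH:7][cH:4][cH:6]2)cc1.[H][H]`

`Fc1c(F)c(F)c([CH:8]2[CH:11]=[CH:10][CH2:7][CH:4]=[CH:6]2)c(F)c1F>>Fc1c(F)c(F)c(-[c:8]2[cH:11][cH:10][cH:7][cH:4][cH:6]2)c(F)c1F.[H][H]`

As drawn, from left to right, either reaction is a loss of dihydrogen from a cyclohexa-1,4-diene to an arene.

The two structures differ in a single group: the aryl group on C8 is a 4-(methoxycarbonyl)phenyl ring in the 4-(methoxycarbonyl)phenyl member and a pentafluorophenyl ring in the pentafluorophenyl member. The central ring of each reactant has six carbon atoms and two carbon-carbon double bonds. In both members, C8 is bonded to C11 and C6, C7 is bonded to C10 and C4, and the double bonds are C11-C10 and C4-C6. C8 carries the aryl group and H8, while C7 carries H7 and a second hydrogen atom. In both reactions H8-C8 breaks, C7-H7 breaks, and H8-H7 forms. The changed group therefore sits directly on C8, an atom that loses a bond, and the bond from C8 to the aryl ring stands on both sides of the arrow. In the 4-(methoxycarbonyl)phenyl member, the ester group lies further off, para to the aryl carbon bonded to C8. In the pentafluorophenyl member, fluorine atoms occupy all five other positions of the aryl ring, including both ortho positions. On the product side, the central ring is drawn as a benzene ring. Each reaction gives dihydrogen and a biphenyl: one with the ester group on one ring, the other with five fluorine atoms on one ring.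

Either member's barrier starts from the reactant at its lowest located minimum; the energies in both media rest on the geometries optimised in the gas phase; a gap is called only where it is larger than 1.0 kcal/mol; electronic energy and the level B3LYP-D3(BJ)/def2-SVP apply to every barrier here.

In the gas phase the barrier is 45.2 kcal/mol for the 4-(methoxycarbonyl)phenyl member and 46.3 kcal/mol for the pentafluorophenyl member: the two lie 1.1 kcal/mol apart, and the 4-(methoxycarbonyl)phenyl member has the lower barrier.

In a conductor-like polarizable continuum model of acetonitrile one finds a barrier of 44.9 kcal/mol for the 4-(methoxycarbonyl)phenyl member and of 46.0 kcal/mol for the pentafluorophenyl member; between the two lies a gap of 1.1 kcal/mol, the 4-(methoxycarbonyl)phenyl member being the lower.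

Set against the gas phase, the conductor-like model of acetonitrile moves the 4-(methoxycarbonyl)phenyl member's barrier by -0.3 kcal/mol and the pentafluorophenyl member's by -0.3 kcal/mol; the gap, the pentafluorophenyl member's barrier less the 4-(methoxycarbonyl)phenyl member's, stays at +1.1 kcal/mol: unchanged to the tenth.

Among 107 counted pairs that 71 reactions of the class form, the median size of a barrier's move is 0.3 kcal/mol, that of a gap's move 0.1 kcal/mol; 0.2 kcal/mol or less is the move of eight gaps in ten; of the 45 pairs with a called gap in the gas phase the order is the same in the conductor-like model of acetonitrile for 44, the other way round for none and too close to call for 1; the class's count takes in this pair too.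

Turning to a further pair of the class, the gap in the gas phase carries over to the conductor-like model of acetonitrile as it is, within 0.2 kcal/mol in eight cases of ten; the barriers themselves move at least twice as far: 0.3 kcal/mol in the median against 0.1 kcal/mol; the 0.2 kcal/mol comes from the spread of the gaps' moves and says nothing of the error of the continuum model.

This pair's gap moves by 0.0 kcal/mol, within the allowance of 0.2 kcal/mol; the order of the two holds, with the 4-(methoxycarbonyl)phenyl member the lower in the gas phase as in the conductor-like model of acetonitrile.

How often such an estimate holds was counted on some computed cases of the class; for further cases it may hold less often.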